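The bonds to be made in `C=CC[N+:1](=[CH2:4])[O-:2].CN(C)[C:5]#[C:3]C>>C=CC[N:1]1[CH2:4][C:5](N(C)C)=[C:3](C)[O:2]1` are C4-C5 and O2-C3, and no bond is drawn as broken outright. The step drawn here, read from left to right, is a 1,3-dipolar cycloaddition of a nitrone to an alkyne. The nitrone carries an allyl group on N1, the atom with the formal positive charge; N1 is double-bonded to the methylene carbon C4 and single-bonded to O2, the atom with the formal negative charge. The alkyne is unsymmetrically substituted: C5 bears a dimethylamino group and C3 a methyl group, with a triple bond between them. C4-C5 joins the methylene carbon to the carbon with the dimethylamino group, and O2-C3 joins the oxygen to the carbon with the methyl group. C4-N1 drops to a single bond, and C5-C3 drops to a double bond. The product holds a new five-membered ring of N1, C4, C5, C3 and O2, with no formal charge on N1 or O2, and C4 is now a ring methylene. Electronic energies in the gas phase, barriers from the complex of the two partners; both levels on geometries from B3LYP-D3(BJ)/def2-SVP. The barrier of this step: 17.5 kcal/mol at B3LYP-D3(BJ)/def2-SVP; 19.2 kcal/mol at ωB97M-V/def2-TZVP; the move, +1.7 kcal/mol. The moves of 55 steps computed alike in its class have the median +1.8 kcal/mol; eight of ten moves range from +0.7 kcal/mol to +3.2 kcal/mol: this step lies inside that span. For a next step computed alike, put the ωB97M-V/def2-TZVP barrier at the B3LYP-D3(BJ)/def2-SVP barrier plus the class's median, allowance 1.4 kcal/mol: among the steps counted the allowance covered eight of ten or more. Before anything is added, this step's two barriers stand 1.7 kcal/mol apart; adding the median gives 19.3 kcal/mol and leaves 0.1 kcal/mol: within the allowance. The 55 steps counted include this step.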